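Bonds first, in `C[C@]1(c2ccccc2)C[C@@H:1]2[CH:6]=[CH:8][C@H:7]1[C:2](=O)[O:3]2>>O=[C:2]=[O:3].C[C@]1(c2ccccc2)C[CH:1]=[CH:6][CH:8]=[CH:7]1`: C7-C2 breaks and C1-O3 breaks, and no atoms that were apart become bonded. C2 and O3 leave in `O=[C:2]=[O:3]`, where O3-C2 rises to a double bond. In the remaining ring, C7-C8 rises to a double bond, C6-C1 rises to a double bond, and C8-C6 drops to a single bond. What remains is `C[C@@]1(c2ccccc2)C=CC=CC1`, a six-membered ring with a methyl and a phenyl group on one carbon.

As drawn, from left to right, this step is a retro-Diels-Alder loss of carbon dioxide from the bicyclic adduct of a 2-pyrone and an alkene.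

How high is the saddle point between these two ends? Is that height one number or several? Does it stay put when the kind of energy changes, or when another method is used on the same geometries?

To start somewhere, unless the sentence names something else, read every energy as electronic energy at ωB97M-V/def2-TZVP on geometries from B3LYP-D3(BJ)/def2-SVP in the gas phase and every barrier as measured from the reactant at its lowest located minimum. The saddle point then carries a barrier of 38.2 kcal/mol above the reactant at its lowest located minimum, in electronic energy at ωB97M-V/def2-TZVP//B3LYP-D3(BJ)/def2-SVP in the gas phase.

From there, go up the ladder of energies one rung at a time. The first rung is the vibration that every molecule keeps at its zero point. That rung gives a barrier of 35.5 kcal/mol above the reactant at its lowest located minimum, in electronic energy with zero-point energy at ωB97M-V/def2-TZVP//B3LYP-D3(BJ)/def2-SVP in the gas phase. The second rung is heat. The enthalpy of activation is the difference in heat content between the saddle point and the reactant at the chosen temperature. On that count the step needs a barrier of 35.9 kcal/mol above the reactant at its lowest located minimum, in enthalpy at ωB97M-V/def2-TZVP//B3LYP-D3(BJ)/def2-SVP in the gas phase. The third rung is free energy, with every vibration treated as harmonic. Here the saddle point comes out with a barrier of 35.1 kcal/mol above the reactant at its lowest located minimum, in free energy (harmonic, 1 atm) at ωB97M-V/def2-TZVP//B3LYP-D3(BJ)/def2-SVP in the gas phase. Low modes can also be handled apart. That treatment gives a barrier of 35.2 kcal/mol above the reactant at its lowest located minimum, in free energy (low modes after Grimme, 1 atm) at ωB97M-V/def2-TZVP//B3LYP-D3(BJ)/def2-SVP in the gas phase. The final rung is the standard state, moved from a pressure to a concentration. The harmonic treatment now gives a barrier of 35.1 kcal/mol above the reactant at its lowest located minimum, in free energy (harmonic, 1 M) at ωB97M-V/def2-TZVP//B3LYP-D3(BJ)/def2-SVP in the gas phase. The treatment of low modes now gives a barrier of 35.2 kcal/mol above the reactant at its lowest located minimum, in free energy (low modes after Grimme, 1 M) at ωB97M-V/def2-TZVP//B3LYP-D3(BJ)/def2-SVP in the gas phase.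

Now keep the geometries and change the method. With the saddle point and the minima on both sides kept as optimised at B3LYP-D3(BJ)/def2-SVP, the barrier in electronic energy above the reactant at its lowest located minimum in the gas phase comes to 31.4 kcal/mol at B3LYP-D3(BJ)/def2-SVP, 31.2 kcal/mol at B3LYP/6-31G(d), 38.2 kcal/mol at M06-2X/6-311+G(d,p), 35.0 kcal/mol at PBE0-D3(BJ)/def2-TZVP and 38.2 kcal/mol at ωB97M-V/def2-TZVP. Each method can also be set against the level that made the geometries. Taking the first of these comparisons, going from B3LYP-D3(BJ)/def2-SVP to B3LYP/6-31G(d)//B3LYP-D3(BJ)/def2-SVP, in electronic energy in the gas phase, moves the barrier, counted from the reactant at its lowest located minimum, by 0.2 kcal/mol: the two values count as about the same. Next, going from B3LYP-D3(BJ)/def2-SVP to M06-2X/6-311+G(d,p)//B3LYP-D3(BJ)/def2-SVP, in electronic energy in the gas phase, raises the barrier, counted from the reactant at its lowest located minimum, by 6.8 kcal/mol. In the third comparison, going from B3LYP-D3(BJ)/def2-SVP to PBE0-D3(BJ)/def2-TZVP//B3LYP-D3(BJ)/def2-SVP, in electronic energy in the gas phase, raises the barrier, counted from the reactant at its lowest located minimum, by 3.6 kcal/mol.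

Where does the step lead? The path ends with a reaction energy of -8.7 kcal/mol between the minima at the two ends of the path, in electronic energy at B3LYP-D3(BJ)/def2-SVP in the gas phase. It also shows a reaction energy of -5.6 kcal/mol between the minima at the two ends of the path, in electronic energy at ωB97M-V/def2-TZVP//B3LYP-D3(BJ)/def2-SVP in the gas phase.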